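`COc1ccc([N:7]([SiH3:2])[C:5](C)=[O:1])cc1`

N7 in the starting amide `COc1ccc([N:7]([SiH3:2])[C:5](C)=[O:1])cc1` carries three groups: a silyl group through Si2, an acetyl group through C5, and a benzene ring with a methoxy group para to the nitrogen. The whole step, with its labels, is `COc1ccc([N:7]([SiH3:2])[C:5](C)=[O:1])cc1>>COc1ccc(/[N:7]=[C:5](\C)[O:1][SiH3:2])cc1`. As drawn, from left to right, this step is a 1,3-shift of a silyl group from nitrogen to oxygen.

On the left, Si2 has three hydrogens and N7 as its four partners. C5 is the carbonyl carbon: it is bonded to N7 and to a methyl group, and it has a double bond to O1, which has no other partner. The molecule on the right, `COc1ccc(/[N:7]=[C:5](\C)[O:1][SiH3:2])cc1`, is a silyl imidate made up of the same atoms. Si2-O1 is the new bond, and the Si2-N7 bond is gone. N7-C5 rises to a double bond, and C5-O1 drops to a single bond. O1 now stands between C5 and Si2, while N7 has two neighbours, C5 and the ring carbon. The reacting atoms make a chain, N7, C5 and O1, with silicon at one end on the left and at the other end on the right. No atom on either side carries a formal charge.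

Reaction energies are differences between the reactant and the product, each at its lowest located minimum; the energies are electronic, in the gas phase; the geometries come from B3LYP-D3(BJ)/def2-SVP and stay the same at both levels. This step's reaction energy reads 3.9 kcal/mol at B3LYP-D3(BJ)/def2-SVP and 2.6 kcal/mol at ωB97M-V/def2-TZVP: the reaction energy shifts by -1.3 kcal/mol. Among the 198 steps counted for this class, the median shift is -1.7 kcal/mol, with eight of ten between -2.9 kcal/mol and -1.3 kcal/mol; this step, one of those counted, lies at the upper end of that span. On a further step of the class, the class's rule gives its reaction energy at ωB97M-V/def2-TZVP as the one at B3LYP-D3(BJ)/def2-SVP less 1.7 kcal/mol, give or take 1.2 kcal/mol, as far as that span reaches from the median; the margin is on the shift between the two levels alone, not on how accurate either level is. Applied to this step, the rule turns 3.9 kcal/mol into 2.2 kcal/mol (less 1.7 kcal/mol); the calculation at ωB97M-V/def2-TZVP has 2.6 kcal/mol, a gap of 0.4 kcal/mol, inside the margin.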